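`COC(=O)C[C:9]#[N+:6][S-:5].c1coc([C:2]#[CH:1])n1`

C9-C1 and S5-C2 are the bonds that have to be made in `COC(=O)C[C:9]#[N+:6][S-:5].c1coc([C:2]#[CH:1])n1>>COC(=O)C[c:9]1[n:6][s:5][c:2](-c2ncco2)[cH:1]1`. Nothing has to be broken outright. C9-N6 and C1-C2 are triple bonds on the left, and on the right both are bonds of a ring.

Which atoms meet? C9 carries the methylene group that leads to the ester group, N6 bears a formal positive charge and S5 a formal negative charge. In the other molecule, C1 carries a hydrogen and C2 carries the five-membered ring with its oxygen and nitrogen. C9 joins C1 and S5 joins C2, and the atoms C9, N6, S5, C2 and C1 make up the new five-membered ring of the product.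

The step drawn here, read from left to right, is a 1,3-dipolar cycloaddition of a nitrile sulfide to an alkyne.

How high is the barrier of this step, and how far does that number differ from level to level? The saddle point and the minima on both sides were optimised at B3LYP-D3(BJ)/def2-SVP. Each other level named below is a single point on those geometries. The level is B3LYP-D3(BJ)/def2-SVP in the gas phase and the energies are given in electronic energy, unless something else is named; a barrier is counted from the separated molecules.

What does a change of basis set alone do to the barrier? Going from B3LYP-D3(BJ)/def2-SVP to B3LYP-D3(BJ)/6-31G(d)//B3LYP-D3(BJ)/def2-SVP, in electronic energy in the gas phase, moves the barrier, counted from the separated molecules, by 1.0 kcal/mol, which counts as about the same. And with the other basis set? Going from B3LYP-D3(BJ)/def2-SVP to B3LYP-D3(BJ)/def2-TZVP//B3LYP-D3(BJ)/def2-SVP, in electronic energy in the gas phase, raises the barrier, counted from the separated molecules, by 3.4 kcal/mol.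

What happens when a second functional comes in, on a new basis set? Going from B3LYP-D3(BJ)/def2-SVP to PBE0-D3(BJ)/def2-TZVP//B3LYP-D3(BJ)/def2-SVP, in electronic energy in the gas phase, raises the barrier, counted from the separated molecules, by 2.6 kcal/mol.

A third functional remains, on two basis sets. Going from B3LYP-D3(BJ)/def2-SVP to ωB97X-D/def2-SVP//B3LYP-D3(BJ)/def2-SVP, in electronic energy in the gas phase, raises the barrier, counted from the separated molecules, by 4.5 kcal/mol. With its second basis set, going from B3LYP-D3(BJ)/def2-SVP to ωB97X-D/def2-TZVP//B3LYP-D3(BJ)/def2-SVP, in electronic energy in the gas phase, raises the barrier, counted from the separated molecules, by 8.0 kcal/mol.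

What, then, are the barriers themselves, level by level? With the saddle point and the minima on both sides kept as optimised at B3LYP-D3(BJ)/def2-SVP, the barrier in electronic energy above the separated molecules in the gas phase comes to 2.9 kcal/mol at B3LYP-D3(BJ)/def2-SVP, 3.9 kcal/mol at B3LYP-D3(BJ)/6-31G(d), 6.4 kcal/mol at B3LYP-D3(BJ)/def2-TZVP, 5.5 kcal/mol at PBE0-D3(BJ)/def2-TZVP, 7.4 kcal/mol at ωB97X-D/def2-SVP and 10.9 kcal/mol at ωB97X-D/def2-TZVP.

Now the two ends of the step: how far apart in energy do the separated reactants and the product lie, taking the levels in the same order? At the level of the geometry, the calculation gives a -88.2 kcal/mol reaction energy in electronic energy between the separate, relaxed molecules of the two sides at B3LYP-D3(BJ)/def2-SVP in the gas phase. The change of basis set brings a -88.9 kcal/mol reaction energy in electronic energy between the separate, relaxed molecules of the two sides at B3LYP-D3(BJ)/6-31G(d)//B3LYP-D3(BJ)/def2-SVP in the gas phase. The other basis set brings a -85.2 kcal/mol reaction energy in electronic energy between the separate, relaxed molecules of the two sides at B3LYP-D3(BJ)/def2-TZVP//B3LYP-D3(BJ)/def2-SVP in the gas phase. For the second functional, the step has a -97.3 kcal/mol reaction energy in electronic energy between the separate, relaxed molecules of the two sides at PBE0-D3(BJ)/def2-TZVP//B3LYP-D3(BJ)/def2-SVP in the gas phase. The third functional, on its first basis set, gives the step a -93.7 kcal/mol reaction energy in electronic energy between the separate, relaxed molecules of the two sides at ωB97X-D/def2-SVP//B3LYP-D3(BJ)/def2-SVP in the gas phase. On its second basis set, the step comes out with a -91.2 kcal/mol reaction energy in electronic energy between the separate, relaxed molecules of the two sides at ωB97X-D/def2-TZVP//B3LYP-D3(BJ)/def2-SVP in the gas phase.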